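As drawn in `C[SiH:5](C)[C:2](C1OCCO1)=[O:4]>>C[SiH:5](C)[O:4][C:2]C1OCCO1`, the carbonyl carbon C2 bears two groups besides its oxygen O4: the silicon atom Si5 and a saturated five-membered ring. The step drawn here, read from left to right, is a 1,2-shift of silicon from carbon to oxygen in an acylsilane. Si5 carries two methyl groups and one hydrogen atom, and in the reactant its fourth bond runs to C2. The ring is attached to C2 through its acetal carbon, which bears one hydrogen atom and stands between the two ring oxygen atoms; the other two ring atoms are methylene carbons that link those oxygens. O4 is terminal in the reactant, doubly bonded to C2 and bonded to nothing else. Across the step, Si5-C2 breaks and Si5-O4 forms; C2-O4 drops to a single bond. In the product, `C[SiH:5](C)[O:4][C:2]C1OCCO1`, O4 bridges silicon and C2, and C2 is drawn as a divalent carbon whose two neighbours are O4 and the acetal carbon of the ring.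

On geometries from B3LYP-D3(BJ)/def2-SVP throughout: electronic energies in the gas phase, with barriers from the reactant at its lowest located minimum. From B3LYP/def2-SVP to B3LYP-D3(BJ)/def2-SVP this step's barrier goes from 39.1 kcal/mol to 40.7 kcal/mol: by +1.6 kcal/mol. The class's own record, 87 steps computed alike: a median move of +1.4 kcal/mol, eight of ten from +0.6 kcal/mol to +2.0 kcal/mol: this step lies inside that span. Add the class's median to a barrier at B3LYP/def2-SVP: in eight of ten or more of these steps the sum lay within 0.8 kcal/mol of the barrier at B3LYP-D3(BJ)/def2-SVP; on a next step of the class allow for as much. If nothing is added, this step's barrier at B3LYP/def2-SVP is 1.6 kcal/mol off the one at B3LYP-D3(BJ)/def2-SVP; the class's median added gives a sum of 40.5 kcal/mol, 0.2 kcal/mol away: within the allowance. This step is one of the 87 steps counted.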